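`COc1ccc([C:8](=[O:4])[Si:9](C)(C)C)cc1`

Bonds to be made and broken, all of them among Si9, C8 and O4, in this reaction: `COc1ccc([C:8](=[O:4])[Si:9](C)(C)C)cc1>>COc1ccc([C:8][O:4][Si:9](C)(C)C)cc1`. As drawn, from left to right, this step is a 1,2-shift of silicon from carbon to oxygen in an acylsilane.

Note to self, the list of changes: Si9-O4 forms, Si9-C8 breaks, and C8-O4 drops to a single bond. Now the reactant, `COc1ccc([C:8](=[O:4])[Si:9](C)(C)C)cc1`, atom by atom. C8 is the carbonyl carbon, with three neighbours: O4 through a double bond, Si9 through a single bond, and a carbon of the benzene ring through a single bond. O4 is bonded to C8 alone. Si9 has four neighbours: C8 and the three methyl carbons of the trimethylsilyl group.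

The molecule has one ring, a six-membered benzene ring. A methoxy group stands on that ring, para to the carbonyl substituent. The ring bonds, the methoxy group and the three methyl groups stay out of the change: each of those atoms keeps its neighbours as drawn. No hydrogen changes place, no ring forms or opens, and no charge is drawn on either side. Nothing leaves and nothing joins: there is one molecule on each side of the arrow, and the two are isomers.

The product is `COc1ccc([C:8][O:4][Si:9](C)(C)C)cc1`. New in it is the Si9-O4 bond, which makes O4 a bridge with single bonds to C8 and Si9. C8 now bears two groups, O4 and the ring carbon, and is drawn as a carbene carbon.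

Barriers from the reactant at its lowest located minimum, in electronic energy, in the gas phase, on geometries optimised at B3LYP-D3(BJ)/def2-SVP. This step's barrier is 34.1 kcal/mol at B3LYP-D3(BJ)/def2-SVP and 27.4 kcal/mol at ωB97M-V/def2-TZVP: it moves by -6.7 kcal/mol. For that change the class's median is -6.8 kcal/mol over 41 steps computed alike; eight of ten lie between -7.7 kcal/mol and -6.7 kcal/mol; this step lies at the upper edge of that span. For a next step of this class computed alike: add the class's median to the barrier at B3LYP-D3(BJ)/def2-SVP and allow for 0.9 kcal/mol: in eight of ten or more of these steps the sum lay that near the barrier at ωB97M-V/def2-TZVP. For this step the sum is 27.3 kcal/mol and the barrier at ωB97M-V/def2-TZVP 27.4 kcal/mol: 0.1 kcal/mol apart, within the allowance; without the median added the miss is 6.7 kcal/mol; this step is one of the 41 steps counted.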